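Let us start with what is drawn. The diene `[CH2:1]=[CH:2]/[CH:5]=[CH:9]\Cl` carries a chlorine on its terminal carbon C9, while the other terminus, C1, is a plain methylene end. In the alkyne `N#C[C:7]#[C:6]C#N` each of the two reacting carbons, C7 and C6, bears a cyano group. C1-C7 forms and C9-C6 forms, so a six-membered ring closes, and C9 becomes a stereocentre bearing the chlorine in `N#CC1=C(C#N)[C@@H](Cl)C=CC1`.

What would we expect from the structures alone? The forecaster reasoned that two cyano groups make the alkyne very electron-poor, so its interaction with the filled diene orbital should be strong and the barrier should sit under that of an unactivated alkyne. It reasoned that the cis chlorine would point inward in the reactive conformer, and that this would cost something at the transition state. Mild donation from chlorine was expected to offset part of that penalty. For the reaction energy, the forecaster argued that trading pi bonds for two sigma bonds should release much energy, and that the consumed alkyne pi bond should be weak. It thought that the allylic chlorine and some eclipsing in the ring would take a bit back.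

Now we need an energy, and a convention for it: the level is ωB97M-V/def2-TZVP//B3LYP-D3(BJ)/def2-SVP in the gas phase and the energies are given in electronic energy, unless something else is named; a barrier is counted from the separated molecules. For this saddle point we write on the board a barrier in electronic energy above the separated molecules at ωB97M-V/def2-TZVP//B3LYP-D3(BJ)/def2-SVP in the gas phase that comes to 22.2 kcal/mol. On the height of the climb, the blind forecast of 16.0 kcal/mol for the barrier in electronic energy above the separated molecules at ωB97M-V/def2-TZVP//B3LYP-D3(BJ)/def2-SVP in the gas phase lies 6.2 kcal/mol under the calculated value. The blind forecast of -52.0 kcal/mol for the reaction energy in electronic energy between the separate, relaxed molecules of the two sides at ωB97M-V/def2-TZVP//B3LYP-D3(BJ)/def2-SVP in the gas phase lies 16.0 kcal/mol over the calculated value.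

The same saddle point can be quoted in other kinds of energy. With the vibrations added, going from electronic energy to electronic energy with zero-point energy at B3LYP-D3(BJ)/def2-SVP in the gas phase moves the barrier, counted from the separated molecules, by 0.9 kcal/mol, which counts as about the same. One kind further, going from electronic energy to enthalpy at B3LYP-D3(BJ)/def2-SVP in the gas phase moves the barrier, counted from the separated molecules, by 0.2 kcal/mol, which counts as about the same. Next comes the free energy, where the calculation has a barrier in free energy (harmonic, 1 atm) above the separated molecules at ωB97M-V/def2-TZVP//B3LYP-D3(BJ)/def2-SVP in the gas phase that comes to 34.3 kcal/mol. Treating the low modes differently, we get a barrier in free energy (low modes after Grimme, 1 atm) above the separated molecules at ωB97M-V/def2-TZVP//B3LYP-D3(BJ)/def2-SVP in the gas phase that comes to 34.8 kcal/mol. The standard state of a free energy for dissolved species is a fixed concentration of one mole per litre for each species, in place of a fixed gas pressure. With that state chosen, the board shows a barrier in free energy (harmonic, 1 M) above the separated molecules at ωB97M-V/def2-TZVP//B3LYP-D3(BJ)/def2-SVP in the gas phase that comes to 32.4 kcal/mol.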